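Two bonds have to break in `COC(=O)[C:9]1=[C:5](CC#N)[C@@H:2]2CC[C@H:7]1[C:1]2=[O:8]>>COC(=O)[C:9]1=[CH:7]CC[CH:2]=[C:5]1CC#N.[C-:1]#[O+:8]`: C2-C1 and C7-C1. Both belong to C1, the carbonyl carbon that bridges the six-membered ring, and C1 leaves with O8 as carbon monoxide. The ring stays behind and its bonds are redrawn: C2-C5 rises to a double bond, C9-C7 rises to a double bond, and C5-C9 drops to a single bond, while in the departing carbon monoxide C1-O8 rises to a triple bond. The ester group and the cyanomethyl group stay where they are drawn, on C9 and C5.

As drawn, from left to right, this step is a cheletropic loss of carbon monoxide from a cyclic ketone to a diene.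

What does this step cost, and what reaction energy goes with it? Each answer belongs to a level, and the geometries come from one of them: the saddle point and the minima on both sides were optimised at B3LYP-D3(BJ)/def2-SVP. What follows is electronic energy at B3LYP-D3(BJ)/def2-SVP in the gas phase, with each barrier counted from the reactant at its lowest located minimum, wherever nothing else is named. On these structures the step costs a 35.3 kcal/mol barrier above the reactant at its lowest located minimum, in electronic energy at B3LYP-D3(BJ)/def2-SVP in the gas phase. Its two sides are separated by a 12.4 kcal/mol reaction energy between the separate, relaxed molecules of the two sides, in electronic energy at B3LYP-D3(BJ)/def2-SVP in the gas phase.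

Every other level is a single point on those geometries. What comes out when the basis set alone is exchanged? The answer is a 34.1 kcal/mol barrier above the reactant at its lowest located minimum, in electronic energy at B3LYP-D3(BJ)/6-31G(d)//B3LYP-D3(BJ)/def2-SVP in the gas phase. With it goes a 12.7 kcal/mol reaction energy between the separate, relaxed molecules of the two sides, in electronic energy at B3LYP-D3(BJ)/6-31G(d)//B3LYP-D3(BJ)/def2-SVP in the gas phase. From B3LYP-D3(BJ)/def2-SVP to B3LYP-D3(BJ)/6-31G(d)//B3LYP-D3(BJ)/def2-SVP the barrier, counted from the reactant at its lowest located minimum, falls by 1.2 kcal/mol; both barriers are in electronic energy in the gas phase.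

What happens on that basis set with a second functional? On the same geometries the step costs a 36.5 kcal/mol barrier above the reactant at its lowest located minimum, in electronic energy at M06-2X/6-31G(d)//B3LYP-D3(BJ)/def2-SVP in the gas phase. Beside it stands a 10.4 kcal/mol reaction energy between the separate, relaxed molecules of the two sides, in electronic energy at M06-2X/6-31G(d)//B3LYP-D3(BJ)/def2-SVP in the gas phase. From B3LYP-D3(BJ)/def2-SVP to M06-2X/6-31G(d)//B3LYP-D3(BJ)/def2-SVP the barrier, counted from the reactant at its lowest located minimum, rises by 1.2 kcal/mol; both barriers are in electronic energy in the gas phase.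

A third functional remains, and it comes with two basis sets. What does it give on the basis set of the geometry's own level? Here the step costs a 43.5 kcal/mol barrier above the reactant at its lowest located minimum, in electronic energy at ωB97X-D/def2-SVP//B3LYP-D3(BJ)/def2-SVP in the gas phase. The two sides are separated by a 16.4 kcal/mol reaction energy between the separate, relaxed molecules of the two sides, in electronic energy at ωB97X-D/def2-SVP//B3LYP-D3(BJ)/def2-SVP in the gas phase. From B3LYP-D3(BJ)/def2-SVP to ωB97X-D/def2-SVP//B3LYP-D3(BJ)/def2-SVP the barrier, counted from the reactant at its lowest located minimum, rises by 8.2 kcal/mol; both barriers are in electronic energy in the gas phase.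

And on the remaining basis set? The same structures now carry a 41.2 kcal/mol barrier above the reactant at its lowest located minimum, in electronic energy at ωB97X-D/def2-TZVP//B3LYP-D3(BJ)/def2-SVP in the gas phase. With it goes an 11.4 kcal/mol reaction energy between the separate, relaxed molecules of the two sides, in electronic energy at ωB97X-D/def2-TZVP//B3LYP-D3(BJ)/def2-SVP in the gas phase. From B3LYP-D3(BJ)/def2-SVP to ωB97X-D/def2-TZVP//B3LYP-D3(BJ)/def2-SVP the barrier, counted from the reactant at its lowest located minimum, rises by 5.9 kcal/mol; both barriers are in electronic energy in the gas phase.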